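I read the drawing first: `c1coc([C:5]#[CH:1])c1.C[BH:8]C>>C[B:8](C)[C:5](c1ccco1)=[CH2:1]`. C5 is the inner alkyne carbon. It sits on the ring carbon next to the oxygen of a furan ring. That ring has five atoms, and one of them is oxygen. C1 is the terminal alkyne carbon and carries one hydrogen. B8 is the boron of the other partner. It carries two methyl groups and H8. On the right side of the drawing, B8 sits on C5 and the former H8 sits on C1. So C5-B8 forms. C1-H8 forms. B8-H8 breaks.

The step drawn here, read from left to right, is a hydroboration of an alkyne by a free monomeric borane, boron and hydrogen adding to one side over four centres.

I take the forecaster's reasoning next. The forecaster reasoned that the empty orbital on boron would engage the triple bond. It reasoned that the furan ring would make that triple bond a better donor to boron. The forecaster expected this donation to bring C5-B8 ahead of C1-H8 along the path. The forecaster pictured a single stage with one transition state and no intermediate. The forecaster reasoned that easy binding of boron would ease the barrier. The forecaster judged the transition state central because the boron-carbon distance would already be shortened.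

I set those guesses down and turn to the calculation. Energies need a convention, and I fix it now: what follows is electronic energy at B3LYP-D3(BJ)/def2-SVP in the gas phase wherever nothing else is named, with each barrier counted from the complex of the two partners. Bond orders need one too: by bond order is meant the Wiberg bond order in the IAO basis, by charge the IAO charge.

How high is the barrier? The calculation gives a barrier of 6.7 kcal/mol in electronic energy above the complex of the two partners at ωB97M-V/def2-TZVP//B3LYP-D3(BJ)/def2-SVP in the gas phase. Beside it stands a barrier of 6.5 kcal/mol in electronic energy above the complex of the two partners at B3LYP-D3(BJ)/def2-SVP in the gas phase. The blind forecast of 10.0 kcal/mol for the barrier in electronic energy above the complex of the two partners at B3LYP-D3(BJ)/def2-SVP in the gas phase was 3.5 kcal/mol too high.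

Where does the transition state lie? The transition state comes at 31% of the stretch of the path in which the bonds change. The blind forecast that the transition state would be central does not hold: judged by how far the bond changes have come at the transition state, 18% on average (under 40% early, over 60% late), the transition state is early; the per cent of the stretch says where it lies on the way, which is another measure.

I weigh the bonds at that saddle point against each other. C5-B8 is further along than C1-H8 at the transition state, and at the transition state, B8-H8 is less advanced than C5-B8.

Do C5-B8 and C1-H8 change together or one after the other? The blind forecast that C5-B8 would change before C1-H8 along the path has the numbers leaning in its favour: they put C5-B8 ahead, though not by enough on every measure for a firm call. As for the shape of the path, the forecast that the path would run in one stage holds: the path has a single stage.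

H8 is the atom to watch: it leaves B8 and joins C1. At 50% of the stretch of the path in which the bonds change the electronic energy at B3LYP-D3(BJ)/def2-SVP in the gas phase is 3.5 kcal/mol above the complex of the two partners, with C5-B8 at 1.74 Å (bond order 0.62), C1-H8 at 1.62 Å (0.26), B8-H8 at 1.28 Å (0.63).

I take C5-B8, C1-H8 and B8-H8 once more. At 98% of that stretch the energy is -32.7 kcal/mol, with C5-B8 at 1.56 Å (bond order 0.92), C1-H8 at 1.11 Å (0.92), B8-H8 at 2.13 Å (0.04). At 98% of that stretch the path is not yet at its end: the energy there lies 16.7 kcal/mol above the minimum at the product end of the path. In the calculation the step has a reaction energy of -49.4 kcal/mol in electronic energy between the minima at the two ends of the path at B3LYP-D3(BJ)/def2-SVP in the gas phase.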